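A: How high is the barrier when this aryl radical closes onto its own side chain? Here is the step as drawn: `c1(ccc(O)c(c1)C1CCCCC1)C(c1c[c:3]c(c(C2CCCCC2)c1)OC[CH:9]=[CH2:6])(C)C>>c1(C2CCCCC2)cc(C(c2ccc(c(C3CCCCC3)c2)O)(C)C)c[c:3]2[C@@H:9]([CH2:6])COc12`

B: Which bonds change?

A: One bond forms, C9-C3. C3 is the radical carbon of the aromatic ring. C9 is the inner alkene carbon of the allyl group, and C6 is its terminal methylene. C6-C9 drops to a single bond, and in the product the radical centre stands on C6.

What happens here is a closure of a five-membered ring by an aryl radical on an allyl group.

B: What sits beside the reacting atoms?

A: The carbon that bears the ether oxygen has C3 as one neighbour and a cyclohexyl-bearing carbon as the other. C9 carries one hydrogen. Para to the oxygen-bearing carbon stands a dimethyl-substituted carbon, and it links this ring to a phenol ring with its own cyclohexyl group. The drawn structures show that second ring unchanged on both sides.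

B: How far apart are C9 and C3 at the saddle point? And has C6-C9 stretched there?

A: The computed saddle point has C9-C3 at 2.34 Å at the transition state, and the product has C9-C3 at 1.52 Å at the path's end. For the alkene bond, the three structures show C6-C9 measuring 1.32 Å at the path's reactant end, a C6-C9 distance of 1.34 Å in the transition structure and a C6-C9 distance of 1.48 Å at the product end.

B: Now the opening question. How high is it?

A: Numbers mean gas-phase free energy (1 atm, 298 K, Grimme's treatment of low modes), measured from the reactant-side minimum. A neural network potential named OrbMol v2 produced both energies and geometries. This ring closure has a 2.3 kcal/mol barrier. The path began from a single initial conformer.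

B: And where does the step finish?

A: The calculation returns a reaction energy of -34.7 kcal/mol, between the path's two minima. The potential approximates ωB97M-V with def2-TZVPD.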